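`CC[C:2]#[N+:4][N-:7]C.COC[C:6](C)=[CH2:8]`

Can you walk me through what happens to these two molecules as they react?

Begin with the ring of atoms in which the bonds change. Five atoms make it up: C2, N4 and N7 from one molecule, C6 and C8 from the other. The reaction as drawn runs `CC[C:2]#[N+:4][N-:7]C.COC[C:6](C)=[CH2:8]>>CC[C:2]1=[N:4][N:7](C)[CH2:8][C@:6]1(C)COC`. As drawn, from left to right, this step is a 1,3-dipolar cycloaddition of a nitrile imine to an alkene.

Take the left side atom by atom. In `CC[C:2]#[N+:4][N-:7]C`, C2 carries the ethyl group and is drawn with a triple bond to N4, which bears the positive charge. N4 is bonded to N7, which bears the negative charge and a methyl group. In `[CH2:8]=[C:6](C)COC`, C6 carries a methyl group and a methoxymethyl group, and a double bond joins it to C8, a methylene end.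

Now the right side. Two bonds form, C2-C6 and N7-C8. C6-C8 drops to a single bond, and C2-N4 is drawn as a double bond. Walk round the ring of the product `CC[C:2]1=[N:4][N:7](C)[CH2:8][C@:6]1(C)COC`: C2 is joined to N4, N4 to N7, N7 to C8, C8 to C6, and C6 back to C2. C2 keeps the ethyl group and N7 keeps its methyl group, while C6 now holds four carbon neighbours: C2, C8, its methyl carbon and the methoxymethyl carbon.

Now let us follow the path from the reactant end. The level is B3LYP-D3(BJ)/def2-SVP in the gas phase, the energies are given in electronic energy and a barrier is counted from the complex of the two partners, unless something else is named. The bond orders are of Wiberg's kind, in the IAO basis and the charges are IAO charges.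

Look at the two pairs of atoms that become bonded, C2 with C6 and N7 with C8. 1% of the way along the stretch of the path in which the bonds change, the electronic energy at B3LYP-D3(BJ)/def2-SVP in the gas phase lies 5.0 kcal/mol above the complex of the two partners; C2-C6 measures 2.75 Å (bond order 0.05), N7-C8 measures 2.74 Å (0.05).

Where does the transition state lie? The transition state is reached at 39% of the stretch of the path in which the bonds change.

How high does it stand? The climb comes out as a barrier of 9.2 kcal/mol in electronic energy above the complex of the two partners at B3LYP-D3(BJ)/def2-SVP in the gas phase. Beside that figure the calculation places a barrier of 11.1 kcal/mol in electronic energy above the complex of the two partners at ωB97M-V/def2-TZVP//B3LYP-D3(BJ)/def2-SVP in the gas phase.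

How far have the bond changes come at the transition state? Judged by how far the bond changes have come at the transition state, 24% on average (under 40% early, over 60% late), the transition state is early; the per cent of the stretch says where it lies on the way, which is another measure. Along the path the bonds change in one stage.

Look again at C2-C6 and N7-C8. 51% of the way along the stretch of the path in which the bonds change, the electronic energy at B3LYP-D3(BJ)/def2-SVP in the gas phase lies 7.4 kcal/mol above the complex of the two partners; C2-C6 measures 2.21 Å (bond order 0.40), N7-C8 measures 2.23 Å (0.39).

The point at 51% of that stretch is not the path's end: its energy stands 64.7 kcal/mol above the minimum at the product end of the path. The calculation gives a reaction energy that comes to -57.3 kcal/mol in electronic energy between the minima at the two ends of the path at B3LYP-D3(BJ)/def2-SVP in the gas phase.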